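`F[C:3]([CH:5]=[CH2:8])=[CH2:1].C=CC(=O)[CH:6]=[CH2:9]`

Six carbon atoms make up the ring of reacting atoms at the saddle point: C1, C3, C5 and C8 of the fluorinated diene `C=CC(=C)F`, and C6 and C9 of one vinyl group of the dienone `C=CC(=O)C=C`. The labelled reaction is `F[C:3]([CH:5]=[CH2:8])=[CH2:1].C=CC(=O)[CH:6]=[CH2:9]>>C=CC(=O)[C@H:6]1[CH2:1][C:3](F)=[CH:5][CH2:8][CH2:9]1`. Fluorine stands on C3, an inner carbon of the diene, and the carbonyl carbon is attached to C6. Two bonds form: C8-C9 is a new bond between the two unsubstituted methylene ends, and C1-C6 is a new bond between the methylene next to the fluorinated carbon and the carbon next to the carbonyl group. Within the diene, C8-C5 drops to a single bond and C3-C1 drops to a single bond, while C5-C3 rises to a double bond. In the dienone, C9-C6 drops to a single bond; the second vinyl group and the carbonyl group are carried unchanged into the product `C=CC(=O)[C@@H]1CCC=C(F)C1`, a cyclohexene with fluorine on its double bond. The located saddle point is exo, with the diene s-cis.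

The saddle point and the minima on both sides were optimised at B3LYP-D3(BJ)/def2-SVP in the gas phase; each of the three remaining levels enters as a single point on those structures. How high is the barrier, and what does the choice of level do to it? As a convention, energies are given in electronic energy at B3LYP-D3(BJ)/def2-SVP in the gas phase, unless something else is named, and a barrier is counted from the separated molecules.

The shifts are taken from the geometry's own level. With the related level that comes next by name, going from B3LYP-D3(BJ)/def2-SVP to B3LYP/6-31G(d)//B3LYP-D3(BJ)/def2-SVP, in electronic energy in the gas phase, raises the barrier, counted from the separated molecules, by 7.9 kcal/mol. For the second of the single-point levels, going from B3LYP-D3(BJ)/def2-SVP to M06-2X/6-311+G(d,p)//B3LYP-D3(BJ)/def2-SVP, in electronic energy in the gas phase, raises the barrier, counted from the separated molecules, by 3.8 kcal/mol. For the third, going from B3LYP-D3(BJ)/def2-SVP to PBE0-D3(BJ)/def2-TZVP//B3LYP-D3(BJ)/def2-SVP, in electronic energy in the gas phase, moves the barrier, counted from the separated molecules, by 0.4 kcal/mol, which counts as about the same.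

Which absolute values stand behind these shifts? At the geometry's own level the calculation finds a barrier of 10.1 kcal/mol in electronic energy above the separated molecules at B3LYP-D3(BJ)/def2-SVP in the gas phase. The single points then yield a barrier of 18.0 kcal/mol in electronic energy above the separated molecules at B3LYP/6-31G(d)//B3LYP-D3(BJ)/def2-SVP in the gas phase. Next in the same order comes a barrier of 13.8 kcal/mol in electronic energy above the separated molecules at M06-2X/6-311+G(d,p)//B3LYP-D3(BJ)/def2-SVP in the gas phase. The series of barriers closes with a barrier of 9.6 kcal/mol in electronic energy above the separated molecules at PBE0-D3(BJ)/def2-TZVP//B3LYP-D3(BJ)/def2-SVP in the gas phase.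

What does each level give for the energy of the whole step? The optimised structures have a reaction energy in electronic energy between the separate, relaxed molecules of the two sides at B3LYP-D3(BJ)/def2-SVP in the gas phase that comes to -46.2 kcal/mol. The first single-point level has a reaction energy in electronic energy between the separate, relaxed molecules of the two sides at B3LYP/6-31G(d)//B3LYP-D3(BJ)/def2-SVP in the gas phase that comes to -39.1 kcal/mol. Computed next is a reaction energy in electronic energy between the separate, relaxed molecules of the two sides at M06-2X/6-311+G(d,p)//B3LYP-D3(BJ)/def2-SVP in the gas phase that comes to -47.6 kcal/mol. The remaining level has a reaction energy in electronic energy between the separate, relaxed molecules of the two sides at PBE0-D3(BJ)/def2-TZVP//B3LYP-D3(BJ)/def2-SVP in the gas phase that comes to -51.3 kcal/mol.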